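The step `C[C@]1(c2ccc(F)cc2)C[C@@H:8]2[C:6](=O)[O:2][C@H:3]1[CH:5]=[CH:9]2>>O=[C:6]=[O:2].C[C@]1(c2ccc(F)cc2)C[CH:8]=[CH:9][CH:5]=[CH:3]1` breaks two bonds, C8-C6 and C3-O2. In the reactant C6, with its carbonyl oxygen, and O2 form a bridge between C8 and C3. C5 and C9 share the double bond of a second bridge. The third bridge consists of the methylene carbon, bonded to C8, and the carbon bearing the methyl and fluorophenyl groups, bonded to C3.

Once the first bridge has gone, what has to happen to the rest? C8-C9 rises to a double bond, C5-C3 rises to a double bond, C9-C5 drops to a single bond, and O2-C6 rises to a double bond. C6 and O2 leave with the carbonyl oxygen, and a six-membered ring with two double bonds remains. The step drawn here, read from left to right, is a retro-Diels-Alder loss of carbon dioxide from the bicyclic adduct of a 2-pyrone and an alkene.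

At which level was the saddle point located? The saddle point and the minima on both sides were optimised at B3LYP-D3(BJ)/def2-SVP in gas phase. Every other level below is a single point on those optimised structures.

How high is the barrier at the geometry's own level, and what is the balance of the two sides? What follows is electronic energy at B3LYP-D3(BJ)/def2-SVP in the gas phase wherever nothing else is named, with each barrier counted from the reactant at its lowest located minimum. The calculation gives a barrier of 31.9 kcal/mol in electronic energy above the reactant at its lowest located minimum at B3LYP-D3(BJ)/def2-SVP in the gas phase. For the two sides it has a reaction energy in electronic energy between the separate, relaxed molecules of the two sides at B3LYP-D3(BJ)/def2-SVP in the gas phase that comes to -4.2 kcal/mol.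

What do other basis sets give with the same functional? The step shows a barrier of 30.8 kcal/mol in electronic energy above the reactant at its lowest located minimum at B3LYP-D3(BJ)/6-31G(d)//B3LYP-D3(BJ)/def2-SVP in the gas phase. The balance of the two sides is a reaction energy in electronic energy between the separate, relaxed molecules of the two sides at B3LYP-D3(BJ)/6-31G(d)//B3LYP-D3(BJ)/def2-SVP in the gas phase that comes to -2.8 kcal/mol. Set against B3LYP-D3(BJ)/def2-SVP, B3LYP-D3(BJ)/6-31G(d)//B3LYP-D3(BJ)/def2-SVP lowers the barrier, counted from the reactant at its lowest located minimum, by 1.1 kcal/mol, both in electronic energy in the gas phase.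

Another basis set yields a barrier of 29.4 kcal/mol in electronic energy above the reactant at its lowest located minimum at B3LYP-D3(BJ)/def2-TZVP//B3LYP-D3(BJ)/def2-SVP in the gas phase. Its balance is a reaction energy in electronic energy between the separate, relaxed molecules of the two sides at B3LYP-D3(BJ)/def2-TZVP//B3LYP-D3(BJ)/def2-SVP in the gas phase that comes to -10.5 kcal/mol. Set against B3LYP-D3(BJ)/def2-SVP, B3LYP-D3(BJ)/def2-TZVP//B3LYP-D3(BJ)/def2-SVP lowers the barrier, counted from the reactant at its lowest located minimum, by 2.5 kcal/mol, both in electronic energy in the gas phase.

And with M06-2X/def2-TZVP? Here the step has a barrier of 39.7 kcal/mol in electronic energy above the reactant at its lowest located minimum at M06-2X/def2-TZVP//B3LYP-D3(BJ)/def2-SVP in the gas phase. The two sides come out with a reaction energy in electronic energy between the separate, relaxed molecules of the two sides at M06-2X/def2-TZVP//B3LYP-D3(BJ)/def2-SVP in the gas phase that comes to -4.3 kcal/mol. Set against B3LYP-D3(BJ)/def2-SVP, M06-2X/def2-TZVP//B3LYP-D3(BJ)/def2-SVP raises the barrier, counted from the reactant at its lowest located minimum, by 7.8 kcal/mol, both in electronic energy in the gas phase.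

What of PBE0-D3(BJ)/def2-SVP? This saddle point then carries a barrier of 37.2 kcal/mol in electronic energy above the reactant at its lowest located minimum at PBE0-D3(BJ)/def2-SVP//B3LYP-D3(BJ)/def2-SVP in the gas phase. The two sides show a reaction energy in electronic energy between the separate, relaxed molecules of the two sides at PBE0-D3(BJ)/def2-SVP//B3LYP-D3(BJ)/def2-SVP in the gas phase that comes to 2.9 kcal/mol. Set against B3LYP-D3(BJ)/def2-SVP, PBE0-D3(BJ)/def2-SVP//B3LYP-D3(BJ)/def2-SVP raises the barrier, counted from the reactant at its lowest located minimum, by 5.3 kcal/mol, both in electronic energy in the gas phase.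

And PBE0-D3(BJ)/def2-TZVP? The same structures give a barrier of 35.4 kcal/mol in electronic energy above the reactant at its lowest located minimum at PBE0-D3(BJ)/def2-TZVP//B3LYP-D3(BJ)/def2-SVP in the gas phase. For the two sides there is a reaction energy in electronic energy between the separate, relaxed molecules of the two sides at PBE0-D3(BJ)/def2-TZVP//B3LYP-D3(BJ)/def2-SVP in the gas phase that comes to -1.7 kcal/mol. Set against B3LYP-D3(BJ)/def2-SVP, PBE0-D3(BJ)/def2-TZVP//B3LYP-D3(BJ)/def2-SVP raises the barrier, counted from the reactant at its lowest located minimum, by 3.5 kcal/mol, both in electronic energy in the gas phase.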